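Look at the drawing with me: `CCC[C:3]#[N+:1][CH-:2][C:7](OC)=[O:5]>>CCC[c:3]1[n:1][cH:2][c:7](OC)[o:5]1`. As drawn, from left to right, this step is a ring closure of a C-acyl nitrile ylide to an oxazole. Which groups sit at the reacting atoms? C3, the carbon of the triple bond to N1, carries a propyl chain. N1 bears the formal positive charge. Next to it stands C2, with one hydrogen and the formal negative charge. C2 is joined to C7, the carbon of an ester group: C7 holds the methoxy group and the doubly bonded oxygen O5. Which bond is new? You have one, C3-O5, between the chain-bearing carbon and the carbonyl oxygen. And the bonds around it? C7-O5 drops to a single bond. C2-C7 rises to a double bond. C3-N1, a triple bond in the reactant, is a ring bond of the oxazole. How large is that ring? Count O5, C3, N1, C2 and C7 and you have five atoms, with C3 between the nitrogen and the oxygen. The product carries no formal charge. The zero of every barrier is the reactant at its lowest located minimum; the barriers told here are electronic energies, all at B3LYP-D3(BJ)/def2-SVP; no structure was relaxed in a solvent model: each such model acts on the gas-phase geometries as they are. From the gas phase to a conductor-like polarizable continuum model of toluene this step's barrier goes from 8.9 kcal/mol to 9.5 kcal/mol, a shift of +0.6 kcal/mol with the change of medium. Taking the 38 counted steps of the class together, this change of medium moves the barrier by +0.6 kcal/mol in the median; +0.3 kcal/mol to +0.9 kcal/mol covers eight of ten steps; this step is one of the counted; it lies within that span. Where a further step of this class comes in, add 0.6 kcal/mol to its barrier in the gas phase to estimate the one in the conductor-like model of toluene, the margin being 0.3 kcal/mol, the farthest that the span runs from its median; no error of a continuum model is in that margin, only the spread of the shift. Put to this step, the rule gives 8.9 kcal/mol plus 0.6 kcal/mol, or 9.5 kcal/mol: to the tenth the barrier computed in the conductor-like model of toluene; without the 0.6 kcal/mol of the rule the gap is 0.6 kcal/mol.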